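The part that moves is an amide link: a carbonyl carbon bonded to a nitrogen that carries a hydrogen and an aromatic ring. We put it on the board twice, as `O(C(N[C@H:2]([C:5]([NH:4][c:1]1sccn1)=[O:6])[N:3]1CCC[C@H]1C)=O)C(C)(C)C`, case A, and as `c1cc2[cH:10][c:9](sc(=O)c2cc1)[C:8]([NH:12][c:14]1cc(C)on1)=[O:11]`, case B. The step, each time, is a turn about the bond from carbon to nitrogen of an N-aryl amide. At the axis both drawings carry the same set: a carbonyl oxygen, an amide hydrogen, and a ring carbon on the nitrogen that sits beside a ring nitrogen. The source of the energies and structures is a neural network potential named OrbMol v2. What differs starts one bond out. In case A, C1 belongs to a ring holding nitrogen and sulfur, and C5 is bonded to C2, a saturated carbon bearing N3 of a methylated pyrrolidine ring and a carbamate nitrogen capped by a tert-butyl group. In case B, C14 belongs to a ring holding nitrogen and oxygen with a methyl group on its far side, and C8 is bonded to C9, a carbon of a sulfur-containing ring that bears a thiolactone carbonyl and is fused to a benzene ring.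

We take case A first. C1 and H4 of case A trade places: C1 is on the side of O6 in the first minimum, H4 in the second minimum. At the transition state C5-N4 of case A comes to 1.45 Å; it is 1.36 Å in the first minimum and 1.37 Å in the second minimum. H4···N3 of case A is 2.3 Å in the first minimum, 3.9 Å at the saddle point and 3.9 Å in the second minimum. C2-C5 of case A turns as well on the way, and the group joined through N4-C1 of case A turns as well. Values are gas-phase electronic energy, counted from the first minimum. We write down a 20.3 kcal/mol barrier for case A. Each barrier comes from one starting conformer only. The second minimum of case A sits 7.4 kcal/mol above the first.

We turn to the other drawing. The side of O11 of case B is held by C14 in the first minimum and by H12 in the second minimum. The dihedral angle O11-C8-N12-H12 of case B goes from about 175° in the first minimum to 66° in the transition structure and to about 10° in the second minimum. In the first minimum the dihedral angle O11-C8-N12-C14 of case B is about 0°, at the saddle point -62°, in the second minimum about -160°. At the saddle point C14 and H12 of case B straddle the carbonyl plane and lean toward O11. In the first minimum C8-N12 of case B is 1.37 Å, at the transition state 1.44 Å, in the second minimum 1.37 Å. The total of the bond angles around N12 of case B goes from 360° in the first minimum to about 340° at the saddle and to 359° in the second minimum. The group joined through C14-N12 of case B turns as well, and a turn about C8-C9 of case B comes with the motion. The tilt about C8-C9, counted from flat, of case B reads about 0° at the saddle, against about 15° in the first minimum and about 50° in the second minimum. C8-C9 of case B goes from 1.51 Å in the first minimum to 1.49 Å in the transition state and to 1.50 Å in the second minimum. The board now gains a barrier of 15.2 kcal/mol for case B and a return barrier of case B of 10.0 kcal/mol. The end of case B lies 5.2 kcal/mol above the start.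

We set the tops side by side. The barrier of case A is 5.1 kcal/mol higher than that of case B. Now we look back at the drawings: a pyrrolidine and a carbamate on one, a fused sulfur ring on the other. The molecules differ in more than the groups next to the axis. We also check the paths we have traced. Each molecule has one located transition state here, and more may exist. Last, we note where the energies come from. The potential was built to copy ωB97M-V with def2-TZVPD.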